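In `O=C(/C=C/c1cncs1)/[CH:5]=[CH:8]/c1cncs1.C1[CH:1]=[CH:6][CH:2]=[CH:4]1.O=c1c(Nc2ccccc2)c(Nc2ccccc2)c1=O>>O=C(/C=C/c1cncs1)[C@H:5]1[C@H:8](c2cncs2)[C@@H:1]2C[C@H:4]1[CH:2]=[CH:6]2.O=c1c(Nc2ccccc2)c(Nc2ccccc2)c1=O`, the bonds that have to be made are C8-C1 and C5-C4, and no bond in the drawing breaks. C5-C8 becomes a single bond, C1-C6 becomes single, C2-C4 becomes single, and C6-C2 rises to a double bond.

This is a Diels-Alder reaction of an unsaturated carbonyl compound with a squaramide beside it.

The drawn structures say what stands beside the reacting atoms. C5 carries the carbonyl carbon of the substrate, and C8 carries a five-membered ring that holds nitrogen and sulfur. Beyond the carbonyl carbon lies a second alkene, with the same ring at its far end, and this part of the substrate appears unaltered in the product. C1 and C4 are the ring carbons joined to the methylene carbon of the cyclopentadiene, and in the product that methylene carbon bridges C1 and C4. The diphenylsquaramide stands on both sides of the arrow as the same structure, and no bond to it forms or breaks as drawn.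

Two questions are open from the drawing. The alkene carbons C5 and C8 bear different groups: do C8-C1 and C5-C4 have equal lengths at the transition state, or is one of them shorter? And what has become of the drawn double bonds in that same structure? OrbMol v2 (a neural network potential) yielded both geometries and energies. The potential mimics ωB97M-V/def2-TZVPD. Energies and geometries both include a correction from a small network taught on similar steps at the potential's target DFT level.

C5-C4 in the transition state, 2.44 Å, is longer than C8-C1, 2.02 Å. Beside these values stand a C8-C1 distance of 1.57 Å at the path's product end and a C5-C4 distance of 1.57 Å at the end of the path.

In this discussion, Wiberg bond orders stem from GFN2-xTB. How far has each bond changed at the transition state? Among the new bonds, the computation shows C8-C1 with a bond order of 0.42 in the transition state and C5-C4 with a bond order of 0.21. The alkene of the substrate that takes part shows C5-C8 with a bond order of 1.35. Within the ring of the cyclopentadiene, the computed structure shows C1-C6 with a bond order of 1.38, C6-C2 with a bond order of 1.40 and C2-C4 with a bond order of 1.51.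

The remaining questions concern energy: how high is the barrier, and where does the product side lie? For the energies, barriers count from the reactant-side minimum, as gas-phase electronic energy; at the start of the path the molecules lie together as one complex. For the height of this step, the computation shows an activation barrier of 16.7 kcal/mol. The balance of the step is a reaction energy that comes to -19.3 kcal/mol from the first minimum to the last, with the products together as one complex. The start is one located arrangement of the partners, in one conformer, which need not be the lowest. Not drawn is a hydrogen bond at all three points, from a hydrogen on nitrogen of the diphenylsquaramide to a carbonyl oxygen (two bonds from C5). The drawing leaves out a hydrogen bond from another hydrogen on nitrogen of the diphenylsquaramide to a carbonyl oxygen (two bonds from C5), present at all three points. The carbonyl group on the alkene lies under the diene (endo), and the other approach is not told here.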